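Which bonds have to be made and broken, named by their atoms, in `C[C:4]#[N+:1][S-:8].C[CH:6]=[O:7]>>C[C:4]1=[N:1][S:8][C@H:6](C)[O:7]1`? The step drawn here, read from left to right, is a 1,3-dipolar cycloaddition of a nitrile sulfide to a carbonyl group. C4-O7 and S8-C6 are the two new bonds, each joining an atom of one molecule to an atom of the other. No pair of bonded atoms comes apart: O7-C6 drops to a single bond, and C4-N1, triple on the left, is a double bond on the right. The nitrile sulfide `C[C:4]#[N+:1][S-:8]` is an open chain of C4, N1 and S8, with a methyl group on C4, a formal positive charge on N1 and a formal negative charge on S8. Acetaldehyde `C[CH:6]=[O:7]` has a methyl group and a hydrogen on its carbonyl carbon C6. The product `C[C:4]1=[N:1][S:8][C@H:6](C)[O:7]1` is a neutral five-membered ring of C4, N1, S8, C6 and O7. C6 is a stereocentre there, drawn as one configuration. Both levels are run on one set of geometries, from B3LYP-D3(BJ)/def2-SVP; the energies are electronic, in the gas phase; by reaction energy is meant the difference between the separate, relaxed molecules of the two sides. This step's reaction energy reads -28.3 kcal/mol at B3LYP/def2-SVP and -33.8 kcal/mol at B3LYP-D3(BJ)/def2-SVP: a shift of -5.5 kcal/mol. Within the class, over 63 counted steps, shifts run from -9.4 kcal/mol to -5.6 kcal/mol in eight cases of ten, with a median of -7.3 kcal/mol; this step, one of those counted, lies over that span. Given a further step of the class, take 7.3 kcal/mol off its reaction energy at B3LYP/def2-SVP to estimate the one at B3LYP-D3(BJ)/def2-SVP; 2.1 kcal/mol is the margin, as far as that span reaches from the median; the margin is on the shift between the two levels alone, not on how accurate either level is. Worked on this step, -28.3 kcal/mol less 7.3 kcal/mol makes -35.6 kcal/mol; the calculation at B3LYP-D3(BJ)/def2-SVP has -33.8 kcal/mol; the two values lie 1.8 kcal/mol apart, inside the margin; since the margin is the span's longer side, a step beyond the end nearer the median can still lie inside it. With the geometries unchanged, a better level, ωB97M-V/def2-TZVP, gives this step a reaction energy of -40.9 kcal/mol.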